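`CO[C:8]1=[CH:7][CH:3]=[CH:2]C1.C[CH:1]=[O:5]>>CO[C@@:8]12C[C@@H:2]([CH:3]=[CH:7]1)[O:5][C@@H:1]2C`

`C[C:8]1=[CH:7][CH:3]=[CH:2]C1.C[CH:1]=[O:5]>>C[C@@:8]12C[C@@H:2]([CH:3]=[CH:7]1)[O:5][C@@H:1]2C`

Read from left to right, both reactions drawn here are of one class: each is a hetero-Diels-Alder reaction of a diene with a heterodienophile.

Same in both: the partner is acetaldehyde, with carbonyl carbon C1 double-bonded to O5 and a methyl group on C1. The other molecule is a substituted cyclopentadiene, a five-membered carbon ring with double bonds at C8-C7 and C3-C2, joined through C7-C3, and a ring methylene carbon linking C2 back to C8. Two bonds form: C8-C1 and C2-O5. Nothing is drawn as breaking. In the same step, C1-O5, C8-C7 and C3-C2 each drop to a single bond, and C7-C3 rises to a double bond. The one group changed is the one on C8: the methoxy member has a methoxy group there, attached through its oxygen, and the methyl member has a methyl group. C8 is a reacting atom and gains the bond to C1, so the changed group sits directly on an atom that gains a bond. Each product is a bridged bicycle with C8 and C2 as bridgeheads, linked by the methylene carbon, by C7 and C3, and by C1 and O5. The six-membered ring C8, C7, C3, C2, O5, C1 makes it a cyclic ether, with O5 between C2 and C1, and C8 is now a quaternary carbon holding the varied group.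

All barriers here are electronic energies in the gas phase; the geometries come from B3LYP-D3(BJ)/def2-SVP for both levels; no lower barrier is named where the two lie within 1.0 kcal/mol; for either member a barrier is the height above the separated molecules. The members are compared by their exo transition states, and the endo ones are left out.

The methoxy member comes to a barrier of 21.8 kcal/mol at B3LYP-D3(BJ)/def2-SVP, the methyl member to one of 20.1 kcal/mol: the two lie 1.7 kcal/mol apart, and the methyl member has the lower barrier.

At ωB97M-V/def2-TZVP the calculation gives 25.7 kcal/mol for the methoxy member and 23.6 kcal/mol for the methyl member: the two lie 2.1 kcal/mol apart, and the methyl member has the lower barrier.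

The barriers move by +3.9 kcal/mol for the methoxy member and by +3.5 kcal/mol for the methyl member between B3LYP-D3(BJ)/def2-SVP and ωB97M-V/def2-TZVP; with its sign, as the methyl member's barrier less the methoxy member's, the gap reads -1.7 kcal/mol and then -2.1 kcal/mol: a move of 0.4 kcal/mol.

For the 509 pairs counted in this class, which 516 reactions make up, a barrier's move has a median size of 5.1 kcal/mol, a gap's move one of 0.5 kcal/mol, and eight of ten gaps move by no more than 0.9 kcal/mol; counted over the 357 pairs whose gap is called at B3LYP-D3(BJ)/def2-SVP: the same order at ωB97M-V/def2-TZVP in 331, the other order in 1, too close to call in 25; this pair is one of those counted.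

Turning to a further pair of the class, the estimate of the gap at ωB97M-V/def2-TZVP is the gap at B3LYP-D3(BJ)/def2-SVP, to within 0.9 kcal/mol in eight cases of ten; a single barrier is another matter: its median move, 5.1 kcal/mol, is at least twice the gap's, 0.5 kcal/mol; none of these numbers says how accurate either level is.

The gap of this pair moves by 0.4 kcal/mol, which lies within the 0.9 kcal/mol of eight in ten; the order of the two holds, with the methyl member the lower at B3LYP-D3(BJ)/def2-SVP as at ωB97M-V/def2-TZVP.

How often such an estimate holds was counted on some computed cases of the class; for further cases it may hold less often.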